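I start with the drawn structures: `C1(=O)N(c2ccc(C#N)cc2)C(c2c(cccc2)C1(CC=C)C[CH:1]=[CH2:2])=O.[C:6](#[N+:9][O-:3])C1CCCCC1>>C([C@@]1(C(=O)N(C(c2ccccc21)=O)c1ccc(C#N)cc1)C[C@H:1]1[CH2:2][C:6](=[N:9][O:3]1)C1CCCCC1)C=C`. On the left stand the substrate and the cyclohexyl nitrile oxide. The substrate has a quaternary ring carbon with two allyl groups on it. Its ring nitrogen carries a cyanophenyl group and sits between two carbonyl groups. I read the labels. C1 and C2 are the alkene carbons of one allyl group, and C2 is the terminal methylene. C6, N9 and O3 are the chain of the nitrile oxide, and C6 bears the cyclohexyl ring. The other allyl group carries no labels, and it stands unchanged in the product. On the right, C2-C6 is a new bond and C1-O3 is a new bond. C2-C1 becomes a single bond in the product, and C6-N9 goes from a triple to a double bond. The product has a new five-membered ring.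

Read left to right, the step is a cycloaddition of a nitrile oxide to a terminal alkene.

Now the forecast, made blind. The forecaster was shown the drawings, the changing bonds, the method and what was asked, and no number. The forecaster pictured a transition state with the carbon-carbon bond shorter than the carbon-oxygen bond. It reasoned that C6 had to bend and rehybridise and that C2 was unhindered. The forecaster argued that C1 was the more encumbered carbon and that oxygen was the less advanced terminus. It concluded that C1-O3 should stay the longer contact. For the barrier, the forecaster reasoned that the main cost was bending the linear dipole. It thought that the alkyl groups on both partners should each help slightly. The forecaster assumed that the large substrate would make dispersive and dipolar contact with the nitrile oxide. It judged that this attraction should lower the barrier further.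

I turn to the calculation. Numbers mean gas-phase electronic energy, counted from the separated molecules. The energies and geometries are those of the neural network potential OrbMol v2. The potential was built to copy ωB97M-V with def2-TZVPD. Energies and geometries both carry a correction from a small network taught on like steps at the potential's target DFT level.

How high is the step? The reactants face a 7.8 kcal/mol barrier. The blind forecast of 9.0 kcal/mol for the barrier ended up 1.2 kcal/mol too high. The barrier belongs to a single initial conformer.

And the two sides? I note a reaction energy of -52.7 kcal/mol between the isolated, relaxed molecules of the two sides.

How far have the bonds come at the saddle point? For that question, the charges and the Wiberg bond orders were computed with GFN2-xTB. For the new contacts I get C2-C6 with a bond order of 0.28 in the transition state and C1-O3 with a bond order of 0.18. I also note C2-C1 with a bond order of 1.68, C6-N9 with a bond order of 2.11 and N9-O3 with a bond order of 1.33. On charge, the substrate has given up electron density at the saddle point, and the cyclohexyl nitrile oxide has taken up electron density at the transition state.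

Distances remain. I take C2-C6 now and write down a C2-C6 distance of 1.50 Å at the path's end, next to a C2-C6 distance of 2.14 Å at the saddle. The forecast of 2.23 Å for C2-C6 was 0.09 Å too long. For C1-O3 the two pictures give a C1-O3 length of 1.45 Å in the path's last minimum and a C1-O3 distance of 2.34 Å at the transition state. The guess of 2.40 Å for C1-O3 lay 0.06 Å too long.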